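Bonds to make and break, by label, for this step: `CO[C:1](C)=[C:3]=O.C[C:8]1=[CH:4]C1>>CO[C@@:1]1(C)[C:3](=O)[C@H:4]2C[C@@:8]12C`.

As drawn, from left to right, this step is a [2+2] cycloaddition of a ketene with an alkene to a cyclobutanone.

C1-C8 and C3-C4 are the two new bonds, both carbon-carbon single bonds on the product side. Nothing is cut apart as drawn. C1-C3 drops to a single bond, and C4-C8 drops to a single bond.

Left side, two molecules. The ketene `CO[C:1](C)=[C:3]=O` has C3 as its central carbon, double-bonded to C1 and to the oxygen. C1 is its substituted end and carries a methoxy group and a methyl group. The alkene `C[C:8]1=[CH:4]C1` is a cyclopropene: a three-membered ring holding the double bond C4-C8, with a methylene carbon as its third member. C8 carries a methyl group, and C4 carries one hydrogen.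

Right side, one molecule, `CO[C@@:1]1(C)[C:3](=O)[C@H:4]2C[C@:8]21C`. C1, C3, C4 and C8 make up its four-membered ring, with the ketone at C3. C4-C8 is the edge shared with the three-membered ring. The new bonds pair the ketene's C1 with the methyl-bearing C8, and the ketene's C3 with the hydrogen-bearing C4. C1, C4 and C8 are drawn as stereocentres in the product.

The two reaction energies told here are taken between the separate, relaxed molecules of the two sides, as the product side's energy less the reactant side's; the geometries, the harmonic frequencies and the energies all come from one level, B3LYP-D3(BJ)/def2-SVP in the gas phase; the class is one in which two molecules become one; free energies are for ideal gases at 298.15 K, each species at 1 atm. In electronic energy the reaction energy is -62.8 kcal/mol, in free energy -43.8 kcal/mol: this step's correction comes to +19.0 kcal/mol. +15.7 kcal/mol is the entropy term by itself: two freely moving molecules have become one, which trades translation and rotation for vibration; the rest of the correction, +3.3 kcal/mol, is zero-point energy and thermal enthalpy. Over all 22,021 computed steps in which two molecules become one, whatever their class, none larger than 28 non-hydrogen atoms, the correction has a median of +18.1 kcal/mol, and four in five lie between +16.1 kcal/mol and +19.7 kcal/mol; for a similar step of a class not counted here: add 18.1 kcal/mol to its electronic reaction energy; margin 2.0 kcal/mol. That margin comes from the classes counted, most of them cycloadditions, and does not hold for every class: many steps that join two molecules add only about 15 kcal/mol. In this one class 85 steps are counted: median correction +17.1 kcal/mol, four fifths of them between +16.0 kcal/mol and +18.3 kcal/mol; this step's own correction lies over that range. To estimate the reaction energy in free energy of a further step of this class, add 17.1 kcal/mol to its electronic reaction energy and allow 1.2 kcal/mol (how far that range reaches from its median); the two margins come from how far the corrections scatter; the error of the level itself is in neither. On this step the coarser rule gives -44.7 kcal/mol against -43.8 kcal/mol computed: 0.9 kcal/mol apart, inside the coarser rule's margin of 2.0 kcal/mol. The class's rule, worked likewise: -62.8 kcal/mol plus 17.1 kcal/mol gives -45.7 kcal/mol, 1.9 kcal/mol from the computed -43.8 kcal/mol, outside the class's margin of 1.2 kcal/mol; here the coarser rule comes nearer.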